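Given `c1coc([C@@H:7]2[CH:2]=[CH:8][CH2:9][N:3]=[N:6]2)c1>>c1coc(/[CH:7]=[CH:2]\[CH:8]=[CH2:9])c1.[N:6]#[N:3]`, which of the bonds C7-N6, C9-N3, C7-C2, C8-C9, N3-N6 and C2-C8 break, and which of them change their order?

The step drawn here, read from left to right, is a retro-Diels-Alder loss of dinitrogen from a 3,6-dihydropyridazine to a diene.

The reactant is a six-membered ring of four carbons and two nitrogens, and it holds one carbon-carbon double bond and one nitrogen-nitrogen double bond. Read round the ring, C7 is joined to C2, C2 to C8 by the carbon-carbon double bond, C8 to C9, C9 to N3, N3 to N6 by the nitrogen-nitrogen double bond, and N6 back to C7. C7 is the one substituted ring carbon: it bears one hydrogen and a furan ring, joined through the furan carbon next to the oxygen, and it is drawn as a stereocentre. C2 and C8 each bear one hydrogen. C9 is a methylene carbon with two hydrogens. N3 and N6 bear nothing beyond their ring bonds.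

Two bonds break: C7-N6 and C9-N3, the two carbon-nitrogen bonds of the ring, one on each side of the nitrogen pair. No bond forms between atoms that are apart in the reactant, and the other four changes are changes of order in bonds already present. C7-C2 rises to a double bond. C8-C9 rises to a double bond. C2-C8 drops to a single bond. N3-N6 rises to a triple bond. No bond of the furan ring stands among the changes.

The six-membered ring is gone. In its place stand the open-chain diene `[CH2:9]=[CH:8]/[CH:2]=[CH:7]\c1ccco1`, drawn cis at the double bond that carries the furan ring and with C9 as a terminal methylene, and dinitrogen, `[N:6]#[N:3]`, in which N3 and N6 bear no carbon.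

In this class one molecule passes through the saddle point; level, geometries and harmonic frequencies: B3LYP-D3(BJ)/def2-SVP; an ideal gas, 298.15 K, 1 atm; barriers count from the reactant at its lowest located minimum.

A Gibbs free energy of activation adds to the electronic barrier the changes in zero-point energy, thermal enthalpy and, times minus the temperature, entropy.

A correction of -1.6 kcal/mol leads from 7.6 kcal/mol in electronic energy to 6.0 kcal/mol in free energy.

In the 337 reactions counted for this class the median correction is -1.9 kcal/mol, four in five from -2.3 kcal/mol to -1.3 kcal/mol; here it lies inside that range.

Taking 1.9 kcal/mol off the electronic barrier of each of these reactions gave the one in free energy to within 0.6 kcal/mol in at least four cases in five: the margin to keep.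

Here: 5.7 kcal/mol with the median correction, 6.0 kcal/mol by the calculation: 0.3 kcal/mol apart, inside the margin.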